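`COC/[C:10](=[CH:7]/[N-:1][N+:5]#[C:4]C)[CH3:9]`

A: The bonds to make and break are H9-C4 and H9-C9, in this step: `COC/[C:10](=[CH:7]/[N-:1][N+:5]#[C:4]C)[CH3:9]>>COC[C:10](/[CH:7]=[N:1]\[N:5]=[CH:4]\C)=[CH2:9]`.

B: Read me the left side.

A: C4 carries a methyl group and is triply bonded to N5, which bears the formal plus charge. N5 is joined to N1, which bears the formal minus charge. N1 is joined to C7, and C7 is double-bonded to C10. C10 carries the methoxymethyl group and the methyl carbon C9, which holds H9.

B: And the right side?

A: The former H9 is bonded to C4, and C4 is double-bonded to N5. N5 is joined to N1, N1 is double-bonded to C7, and C7 is joined to C10. C10 is double-bonded to C9, now a methylene end. The formal charges on N1 and N5 are gone.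

B: Then C9-C10 rises to a double bond, C7-N1 rises to a double bond and C10-C7 drops to a single bond. The link between N5 and C4 is drawn triple on the left and double on the right.

A: Yes. H9-C9 breaks and H9-C4 forms.

B: Count the chain from C9 to C4.

A: C9, C10, C7, N1, N5, C4: six atoms.

B: What kind of step is this?

A: The step drawn here, read from left to right, is a [1,6] shift of hydrogen from a methyl group, cis to the dipole on the far carbon of the vinyl group, to the nitrile carbon of an N-vinyl nitrile imine, giving an azine. This shift is one of two rival steps of this nitrile imine, and this calculation does not show it to beat the other, ring closure to a 4H-pyrazole.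

B: Which numbers do we read along the path?

A: Unless the sentence names something else, read every energy as electronic energy at B3LYP-D3(BJ)/def2-SVP in the gas phase and every barrier as measured from the minimum at the reactant end of the path. The bond orders are of Wiberg's kind, in the IAO basis and the charges are IAO charges.

B: Then H9, C9 and C4 are the atoms to look at.

A: 5% into the stretch of the path in which the bonds change, the electronic energy at B3LYP-D3(BJ)/def2-SVP in the gas phase stands at 9.7 kcal/mol above the minimum at the reactant end of the path; H9-C4 is 1.96 Å long (bond order 0.06), H9-C9 is 1.11 Å long (0.89).

B: Where does the transition state lie?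

A: The transition state is reached at 51% of the stretch of the path in which the bonds change.

B: Is that early or late?

A: Early or late is judged here by the bond orders: on average the two forming and breaking bonds have come 48% of their way at the transition state (early under 40%, late over 60%), which makes it central; the place on the way, in per cent of the stretch, is a second measure.

B: And H9-C4 and H9-C9 at that place?

A: 51% into the stretch of the path in which the bonds change, the electronic energy at B3LYP-D3(BJ)/def2-SVP in the gas phase stands at 21.0 kcal/mol above the minimum at the reactant end of the path; H9-C4 is 1.37 Å long (bond order 0.43), H9-C9 is 1.35 Å long (0.49).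

B: How high is the barrier?

A: The calculation gives a 21.0 kcal/mol barrier at B3LYP-D3(BJ)/def2-SVP in the gas phase, in electronic energy, above the minimum at the reactant end of the path. Beside it stands a 22.8 kcal/mol barrier at ωB97M-V/def2-TZVP//B3LYP-D3(BJ)/def2-SVP in the gas phase, in electronic energy, above the minimum at the reactant end of the path. The path runs in one stage.

B: Back to H9, C9 and C4, on the product side of the saddle point.

A: 93% into the stretch of the path in which the bonds change, the electronic energy at B3LYP-D3(BJ)/def2-SVP in the gas phase stands at 6.6 kcal/mol above the minimum at the reactant end of the path; H9-C4 is 1.10 Å long (bond order 0.86), H9-C9 is 1.97 Å long (0.05). The point at 93% of that stretch is not the path's end: its energy stands 26.4 kcal/mol above the minimum at the product end of the path. The step shows a reaction energy of -19.8 kcal/mol at B3LYP-D3(BJ)/def2-SVP in the gas phase, in electronic energy, between the minima at the two ends of the path.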